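`CC(C)(C)[N:5]=[N+:4]=[N-:1].C[C:2]#[C:7]Br>>CC(C)(C)[n:5]1[n:4][n:1][c:2](C)[c:7]1Br`

`CC(C)[N:5]=[N+:4]=[N-:1].C[C:2]#[C:7]Br>>CC(C)[n:5]1[n:4][n:1][c:2](C)[c:7]1Br`

Each of the two reactions drawn here, read from left to right, is a 1,3-dipolar cycloaddition of an azide to an alkyne.

The single change between the two structures is the group on N5: the tert-butyl member carries a tert-butyl group there, the isopropyl member an isopropyl group. In the tert-butyl member the carbon bonded to N5 bears three methyl groups; in the isopropyl member it bears two methyl groups and a hydrogen. Everything else is shared. Each azide is a chain of three nitrogens, N5, N4 and N1, with a formal plus charge on N4 and a formal minus charge on N1. The partner in both members is the same three-carbon alkyne: its triple bond C7-C2 has a bromine on C7 and a methyl group on C2. Two bonds form in each reaction, N5-C7 and N1-C2. N5-N4, N4-N1 and C7-C2 remain as ring bonds in the product; no bond breaks. The group that differs sits directly on N5, one of the two azide atoms that takes on a new bond. Each product is a triazole, a ring of five atoms running N5, N4, N1, C2, C7 and back to N5. The bromine stands on C7, next to N5, and the methyl group on C2, next to N1.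

For either member a barrier is the height above the separated molecules; a gap is called only where it is larger than 1.0 kcal/mol; the barriers are told at B3LYP-D3(BJ)/def2-SVP, in the gas phase, all of them; both kinds of energy are asked on one set of geometries, optimised at B3LYP-D3(BJ)/def2-SVP, with the harmonic frequencies from there; zero-point-corrected means that the zero-point energy of the harmonic vibrations is added to the electronic energy. The tert-butyl member comes to a barrier of 16.3 kcal/mol in electronic energy, the isopropyl member to one of 14.4 kcal/mol; the gap is 1.9 kcal/mol, and the lower barrier is the isopropyl member's. For the tert-butyl member the barrier in the zero-point-corrected energy is 17.0 kcal/mol, for the isopropyl member it is 15.2 kcal/mol, a gap of 1.8 kcal/mol with the isopropyl member as the lower. Going from electronic energy to the zero-point-corrected energy, the barrier of the tert-butyl member moves by +0.7 kcal/mol, that of the isopropyl member by +0.8 kcal/mol; taken as the isopropyl member's barrier less the tert-butyl member's, the gap is -1.9 kcal/mol in electronic energy and -1.8 kcal/mol in the zero-point-corrected energy, a move of 0.1 kcal/mol. Among 420 counted pairs that 327 reactions of the class form, 0.7 kcal/mol is the median size of a barrier's move and 0.1 kcal/mol that of a gap's; eight of ten gaps move by 0.2 kcal/mol or less; among the 226 pairs with a called gap in electronic energy the order is the same in the zero-point-corrected energy for 208, the other way round for none and too close to call for 18; this pair is among those counted. Turning to a further pair of the class, what the gap is in electronic energy serves as the estimate in the zero-point-corrected energy, and 0.2 kcal/mol is what eight of ten keep within; against a gap's 0.1 kcal/mol, a barrier's own median move is 0.7 kcal/mol: twice as much or more; the 0.2 kcal/mol comes from the spread of the gaps' moves and holds nothing of the error of the harmonic treatment. Here the gap moves by 0.1 kcal/mol and so lies within the 0.2 kcal/mol that eight of ten keep; and the order stands: the lower barrier is the isopropyl member's in electronic energy and in the zero-point-corrected energy.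

How often such an estimate holds was counted on some computed cases of the class; for further cases it may hold less often.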